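We stand at the reactant end of the path, and we take our time to look at the molecule as drawn. The reaction on the board is `c1cncc(-c2cccc[c:2]2[N+:5]#[C-:3])c1>>c1cncc(-c2cccc[c:2]2[C:3]#[N:5])c1`. The molecule has two rings of six atoms joined by a single bond, one ring all carbon, the other holding one nitrogen. On the all-carbon ring, the atom next to the ring junction is C2, and C2 carries the nitrogen N5. N5 is triple-bonded to the terminal carbon C3. Formal charges are drawn there as well: plus on N5, minus on C3. On the right of the arrow these charges are gone: C2 carries C3, and C3 is triple-bonded to N5. As drawn, from left to right, this step is a rearrangement of an isocyanide to a nitrile.

Let us write down what has to happen. C2-N5 breaks and C2-C3 forms, both on the ring carbon C2. The other ring and the ring junction stand unchanged in the two drawings.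

So three things are open, and we put them on the board as questions. How high is the pass from the left drawing to the right one? Where along the path does the transition state lie? And do C2-C3 and C2-N5 change together or one after the other?

Two conventions go up in the corner of the board. For all that we quote, barriers are counted from the minimum at the reactant end of the path; unless something else is named they are given in electronic energy, in the gas phase, at B3LYP-D3(BJ)/def2-SVP. Next to each distance we write a bond order, and the bond orders are of Wiberg's kind, in the IAO basis.

Our eye stays on C2 and on its two partners in this story, N5 and C3. We read the two distances from C2 at the opening of the stretch. At 2% of the stretch of the path in which the bonds change the electronic energy at B3LYP-D3(BJ)/def2-SVP in the gas phase is 19.6 kcal/mol above the minimum at the reactant end of the path, with C2-C3 at 2.28 Å (bond order 0.05), C2-N5 at 1.43 Å (0.97).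

Now we walk on to the top of the pass and ask for its place on the path. The transition state lies at 63% of the stretch of the path in which the bonds change. Judged by how far the bond changes have come, the transition state is late. What do the two bonds around C2 look like at that saddle point? At 63% of the stretch of the path in which the bonds change the electronic energy at B3LYP-D3(BJ)/def2-SVP in the gas phase is 42.1 kcal/mol above the minimum at the reactant end of the path, with C2-C3 at 1.64 Å (bond order 0.69), C2-N5 at 1.79 Å (0.45).

For the height of the pass we set two numbers side by side. The calculation gives a barrier of 42.1 kcal/mol in electronic energy above the minimum at the reactant end of the path at B3LYP-D3(BJ)/def2-SVP in the gas phase. Beside it we write a barrier of 37.1 kcal/mol in electronic energy above the minimum at the reactant end of the path at ωB97M-V/def2-TZVP//B3LYP-D3(BJ)/def2-SVP in the gas phase.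

That leaves the sequence. For each of the two bonds we mark the place on the path where its change reaches the midpoint. C2-C3 is half changed at 53% of the stretch of the path in which the bonds change, and C2-N5 is half changed at 57% of that stretch. To close this question, along the path the bonds change in one stage.

We now cross the saddle point and read the same two distances from C2, with N5 and C3 the atoms to watch. At 97% of the stretch of the path in which the bonds change the electronic energy at B3LYP-D3(BJ)/def2-SVP in the gas phase is 21.8 kcal/mol above the minimum at the reactant end of the path, with C2-C3 at 1.49 Å (bond order 0.99), C2-N5 at 2.21 Å (0.05). The point at 97% of that stretch is not the path's end: its energy stands 41.2 kcal/mol above the minimum at the product end of the path. The calculation arrives at a reaction energy in electronic energy between the minima at the two ends of the path at B3LYP-D3(BJ)/def2-SVP in the gas phase that comes to -19.4 kcal/mol.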